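What was open to the forecaster? The forecaster had the structures, the bonds that change, the level and the medium in view, and no number of the calculation. The reaction as drawn is `C[C@H]1C[C@H:2]1[CH2:6][CH:7]=O>>C[C@H]1C[C:2]1=[CH2:6].O=[CH2:7]`.

Anyone can read the same things off this drawing. C2 is a carbon of the three-membered ring. It bears H2 and the side chain of C6 and C7, and C7 is the aldehyde carbon. C7-H2 forms, C2-H2 and C6-C7 break, and C2-C6 rises to a double bond in `[CH2:6]=[C:2]1C[C@@H]1C`. C7 departs with its oxygen in `[CH2:7]=O`. The reacting atoms C2, H2, C7 and C6 form a ring of four atoms at the transition state.

What could be inferred from that alone? The forecaster reasoned that this four-atom arrangement would offer poor orbital overlap for the hydrogen transfer. It thought that the carbon-hydrogen bond on the ring carbon would be strong and that C2 would be reluctant to become trigonal. The forecaster judged that the barrier should lie in the range of a strong carbon-carbon bond cleavage, somewhat moderated by concertedness. It reasoned that the cleavage at C6-C7 and the hydrogen shift would both have to progress substantially for new bonding between C2 and C6 to compensate. The forecaster concluded that the transition state would be central. It expected C6-C7 to be stretched a good way and the new C7-H2 bond to be partly made.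

Each of these claims needs its own number, and the energy comes first. The level is ωB97M-V/def2-TZVP//B3LYP-D3(BJ)/def2-SVP in the gas phase and the energies are given in electronic energy, unless something else is named; a barrier is counted from the minimum at the reactant end of the path. What does the overall change cost? The fragmentation comes with a reaction energy of 37.7 kcal/mol in electronic energy between the minima at the two ends of the path at ωB97M-V/def2-TZVP//B3LYP-D3(BJ)/def2-SVP in the gas phase. And how high is the climb to the saddle point? With the saddle point and the minima on both sides kept as optimised at B3LYP-D3(BJ)/def2-SVP, the barrier in electronic energy above the minimum at the reactant end of the path in the gas phase comes to 83.7 kcal/mol at B3LYP-D3(BJ)/def2-SVP, 84.4 kcal/mol at M06-2X/def2-TZVP and 85.2 kcal/mol at ωB97M-V/def2-TZVP. The blind forecast of 75.0 kcal/mol for the barrier in electronic energy above the minimum at the reactant end of the path at ωB97M-V/def2-TZVP//B3LYP-D3(BJ)/def2-SVP in the gas phase came out 10.2 kcal/mol too low.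

An energy says nothing about the geometry, so the bonds have to be examined one at a time. How far has the breaking carbon-carbon bond stretched? The optimised structures have a C6-C7 distance of 1.51 Å at the reactant end of the path and a C6-C7 distance of 1.84 Å at the transition state. The forecast of 2.10 Å for C6-C7 came out 0.26 Å too long.

What, then, of the new bond to hydrogen? The path offers a C7-H2 distance of 1.12 Å at the product end of the path and a C7-H2 distance of 1.25 Å at the transition state. The forecast of 1.40 Å for C7-H2 came out 0.15 Å too long.

That leaves the bond H2 gives up. Here the computed geometries show a C2-H2 distance of 1.09 Å at the reactant end of the path and a C2-H2 distance of 1.60 Å at the transition state. C7-H2 at the transition state, 1.25 Å, is shorter than C2-H2, 1.60 Å.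

Distances alone cannot tell how much of each bond remains, and that has to be known too. By bond order is meant the Wiberg bond order in the IAO basis, by charge the IAO charge, at B3LYP-D3(BJ)/def2-SVP. The computed saddle point carries a C7-H2 bond order of 0.61 at the transition state, a C2-H2 bond order of 0.23 and a C6-C7 bond order of 0.57. The bond order of C2-H2 at the transition state, 0.23, is smaller than that of C6-C7, 0.57. What about the link that becomes the double bond? Between these two carbons the calculation places a C2-C6 bond order of 1.23 at the transition state.

Do the atoms at the ends of these bonds change their charge? For the ring carbon there is a charge of -0.12 e on C2 at the reactant end of the path and a charge of 0.08 e on C2 at the transition state. For the aldehyde carbon there is a charge of 0.27 e on C7 at the reactant end of the path and a charge of 0.16 e on C7 at the transition state.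

One question remains: how far along is each bond at the saddle point? C7-H2 stands at 67% of its change in bond order, and C2-H2 stands at 76% of its change in bond order. C6-C7 stands at 43% of its change in bond order. At the transition state, C6-C7 is less advanced than C2-H2. And the path as a whole? The path runs in one stage, with a synchronicity of 0.85 at the transition state. The three forming and breaking bonds have made 62% of their change in bond order on average at the transition state. The blind forecast that the transition state would be central does not hold: the saddle point is late.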